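How high is the barrier for `O=[CH:5][CH:1](O)[CH:7]=[O:9]>>O=[CH:5][O:9]/[CH:7]=[CH:1]/O`, and what does its transition state look like?

Start with what the forecaster could see: the two structures, the bonds that change, the level and the medium. What it could not see was any energy, any distance or any bond order of the calculation. So begin where it began, with the drawing. C1 carries the hydroxyl group and two formyl groups, one through C5 and one through C7. In the product, O9 is bonded to both C5 and C7, and the hydroxyl group stays on C1. C1-C5 breaks and C5-O9 forms. C7-O9 drops to a single bond and C1-C7 rises to a double bond. The reacting atoms C1, C5, O9 and C7 form a ring of four atoms at the transition state.

The forecaster reasoned that a four-center shift of an acyl group would be costly. It thought that the oxygen of the moving formyl group could help a little. The forecaster also thought the hydroxyl on C1 might push electron density into the forming double bond. The four-membered arrangement and the loss of a strong carbon-carbon bond should weigh more heavily than either. The forecaster assumed the step would be roughly thermoneutral. It reasoned that nothing around the molecule would stabilize separated charge. The forecaster concluded that these costs would set the barrier and named a figure for it. At the transition state, C1-C5 was expected to be stretched beyond a normal single bond. C5-O9 was expected to be partial and somewhat shorter, since a carbon-oxygen bond should be shorter than a carbon-carbon one. Breaking and making should be roughly balanced, and the forecaster inferred that the transition state would lie in the central region.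

Now to the calculation. The level is ωB97M-V/def2-TZVP//B3LYP-D3(BJ)/def2-SVP in the gas phase and the energies are given in electronic energy, unless something else is named; a barrier is counted from the minimum at the reactant end of the path. The calculation gives a 46.3 kcal/mol barrier in electronic energy above the minimum at the reactant end of the path at ωB97M-V/def2-TZVP//B3LYP-D3(BJ)/def2-SVP in the gas phase. The blind forecast of 48.0 kcal/mol for the barrier in electronic energy above the minimum at the reactant end of the path at ωB97M-V/def2-TZVP//B3LYP-D3(BJ)/def2-SVP in the gas phase came out 1.7 kcal/mol too high, which counts as a hit. For the step as a whole, the computed figure is a reaction energy of -2.7 kcal/mol in electronic energy between the minima at the two ends of the path at ωB97M-V/def2-TZVP//B3LYP-D3(BJ)/def2-SVP in the gas phase.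

Next, the geometry. C5 begins bonded to C1, with a C1-C5 distance of 1.53 Å at the reactant end of the path. The path then passes through a C1-C5 distance of 2.06 Å at the transition state. The forecast of 2.05 Å for C1-C5 came out 0.01 Å too short, which counts as a hit.

C5-O9 is the new bond. The optimized structures have a C5-O9 distance of 1.36 Å at the product end of the path, and the path crosses a C5-O9 distance of 1.79 Å at the transition state. The forecast of 1.95 Å for C5-O9 came out 0.16 Å too long.

How far have the bonds come at that point? By bond order is meant the Wiberg bond order in the IAO basis, by charge the IAO charge, at B3LYP-D3(BJ)/def2-SVP. The two bonds that carry the shift show a bond order of 0.48 for C5-O9 at the transition state and a bond order of 0.40 for C1-C5. The remaining two bonds carry a bond order of 1.31 for C1-C7 and a bond order of 1.44 for C7-O9.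

Charges can be read atom by atom, each beside its starting value. C5 has a charge of 0.26 e on C5 at the reactant end of the path and a charge of 0.29 e on C5 at the transition state. For C1 the pair is a charge of 0.00 e on C1 at the reactant end of the path and a charge of -0.07 e on C1 at the transition state. O9 shows a charge of -0.35 e on O9 at the reactant end of the path and a charge of -0.37 e on O9 at the transition state.

What of the path itself? Along the path the bonds change in one stage. C5-O9 has covered 46% of the way to its product bond order at the transition state, and C1-C5 has covered 59% of the way to its product bond order. The two forming and breaking bonds have made 52% of their change in bond order on average.

The look of the transition state remains. The blind forecast that the transition state would be central holds: the transition state is central.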